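In `CCC[C@@:5]1([C:8](C)=O)[CH:6]=[CH:9][CH:2]=[CH:3]1>>CCC[C:5]1=[CH:3][CH:2]=[CH:9][C@H:6]1[C:8](C)=O` one bond has to be made, C8-C6, and one has to be broken, C8-C5. C8 is the carbonyl carbon of the acetyl group, and it keeps its oxygen and its methyl group throughout. C5 is the ring carbon that carries this acetyl group and the propyl group in the reactant; with its two ring neighbours, C6 and C3, it has four carbon neighbours and no hydrogen. Read round the ring, the five carbon atoms are C5, C6, C9, C2 and C3, and the product keeps this five-membered ring. In the reactant C6-C9 and C2-C3 are the double bonds, and C9-C2 is the single bond between them. C5 and C6 are direct neighbours, so the acetyl group moves by one ring position, and the propyl group stays on C5. Valence then settles what happens to the double bonds. C5 loses a neighbour and C6 gains one, so C6-C9 drops to a single bond and C5-C3 rises to a double bond. C3 now has its double bond to C5, so C2-C3 drops to a single bond, and C9-C2 rises to a double bond. The product therefore again holds two double bonds joined by one single bond, with the double bonds now at C5-C3 and C9-C2. C6 keeps its hydrogen and carries four different groups in the product: that hydrogen, C8, C5 and C9. It is a stereocentre there. Reactant and product are isomers, and all six bond changes belong to the same step.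

No structure was relaxed in a solvent: each number there rests on single points at the gas-phase geometries and is set against the gas phase; energies are electronic, at B3LYP-D3(BJ)/def2-SVP, the barrier counted from the minimum at the reactant end of the path; 0.5 kcal/mol or less counts as about the same. For this shift of C8 from C5 to C6 the calculation gives a barrier of 17.6 kcal/mol in the gas phase. In the conductor-like model acetonitrile raises the barrier by 0.6 kcal/mol and toluene raises it by 0.3 kcal/mol: the second counts as about the same as in the gas phase. In SMD acetonitrile raises the barrier by 0.4 kcal/mol and toluene raises it by 0.1 kcal/mol: both count as about the same as in the gas phase. Which of the two continuum models is used, the conductor-like one or SMD, moves the barrier by no more than 0.5 kcal/mol for either solvent. The charges are IAO charges. The labelled atoms are the five ring carbons C2, C3, C5, C6 and C9 and the acetyl carbon C8; at them C8-C6 forms, C8-C5 breaks, C5-C3 and C9-C2 rise to double bonds, and C6-C9 and C2-C3 drop to single bonds. Signs aside, the labelled atoms bear about as much charge at the transition state as at the reactant end of the path. In every 100 steps computed alike whose labelled atoms bear about as much charge, signs aside, at the transition state, acetonitrile in the conductor-like model lowers the barrier in 46, raises it in 18 and leaves it about the same in 36: this step belongs to the 18 with the higher barrier; in SMD acetonitrile leaves this step's barrier about the same.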